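A: The forecaster could see the drawn structures, the bonds that change, the level and the medium, and it could see no number of the calculation. The step as drawn is `C[C@@H:1]([OH:3])[C@H:7](N)[C:4](=O)O>>C[C@H:1]([C:4](=O)O)[C@@H:7](N)[OH:3]`.

B: What does the drawing itself say?

A: On the left, C1 bears the methyl group and O3, and C7 bears the amino group and the carboxyl carbon C4. On the right, O3 is bonded to C7 and C4 is bonded to C1. C1-O3 and C7-C4 break, and C1-C4 and C7-O3 form. No bond to hydrogen changes.

B: What did the forecaster make of that?

A: The forecaster reasoned that the two groups would swap places in one concerted, neutral exchange. It expected both to pass through bridging positions at once, in a compact cage built on C1 and C7. The forecaster argued that such a cage would demand strong bending at both carbons.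

B: And the migrating groups themselves?

A: The forecaster thought the lone pairs of the hydroxyl oxygen would let it bridge. The amino group on C7 should donate as C4 departs, and the methyl group on C1 should offer mild donation as O3 departs. The forecaster judged the carboxyl carbon a poor bridging partner, and it reasoned that this would weigh on the barrier.

B: And the shape of the transition state?

A: The forecaster expected an energy change close to balanced. The forecaster reasoned that a concerted exchange of that kind should put the transition state near the middle. It expected O3 to bridge C1 and C7 at roughly equal distances. It expected C1-O3 to be stretched and C7-O3 to be slightly shorter because the amino-bearing carbon should draw the oxygen in.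

B: What convention do the energies follow?

A: The level is ωB97M-V/def2-TZVP//B3LYP-D3(BJ)/def2-SVP in the gas phase and the energies are given in electronic energy, unless something else is named; a barrier is counted from the minimum at the reactant end of the path.

B: How high is the climb?

A: The calculation gives a barrier of 99.2 kcal/mol in electronic energy above the minimum at the reactant end of the path at ωB97M-V/def2-TZVP//B3LYP-D3(BJ)/def2-SVP in the gas phase. The blind forecast of 75.0 kcal/mol for the barrier in electronic energy above the minimum at the reactant end of the path at ωB97M-V/def2-TZVP//B3LYP-D3(BJ)/def2-SVP in the gas phase came out 24.2 kcal/mol too low.

B: And the two ends of the path?

A: The path also carries a reaction energy in electronic energy between the minima at the two ends of the path at ωB97M-V/def2-TZVP//B3LYP-D3(BJ)/def2-SVP in the gas phase that comes to -4.2 kcal/mol. At this level and between these minima, the step is more downhill than the near balance that the forecaster expected.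

B: Now the oxygen. What happens to C1-O3?

A: The computed path starts with a C1-O3 distance of 1.42 Å at the reactant end of the path and reaches a C1-O3 distance of 2.08 Å at the transition state. The forecast of 1.95 Å for C1-O3 came out 0.13 Å too short, which counts as a hit.

B: And on the receiving carbon?

A: The path finishes with a C7-O3 distance of 1.41 Å at the product end of the path, and the optimised structure of the saddle point has a C7-O3 distance of 2.13 Å at the transition state. The forecast of 1.90 Å for C7-O3 came out 0.23 Å too short.

B: What about the carboxyl carbon?

A: Its old partner starts with a C7-C4 distance of 1.54 Å at the reactant end of the path and reaches a C7-C4 distance of 2.31 Å at the transition state. Its new partner has a C1-C4 distance of 2.22 Å and finishes with a C1-C4 distance of 1.55 Å at the product end of the path.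

B: Where does the charge go?

A: Charges are IAO charges and bond orders are Wiberg bond orders in the IAO basis, at B3LYP-D3(BJ)/def2-SVP. The calculation has a charge of -0.53 e on O3 at the reactant end of the path and a charge of -0.79 e on O3 at the transition state. Beside that stand a charge of 0.51 e on C4 at the reactant end of the path and a charge of 0.35 e on C4 at the transition state. Then come a charge of -0.08 e on C7 at the reactant end of the path and a charge of 0.11 e on C7 at the transition state, and finally a charge of 0.11 e on C1 at the reactant end of the path and a charge of 0.03 e on C1 at the transition state.

B: How far has each bond come?

A: The breaking pair shows a C1-O3 bond order of 0.28 and a C7-C4 bond order of 0.22. The forming pair shows a C1-C4 bond order of 0.27 and a C7-O3 bond order of 0.23. C1-O3 stands at 74% of its change in bond order, and C7-C4 stands at 76% of its change in bond order. C1-C4 stands at 29% of its change in bond order, and C7-O3 stands at 21% of its change in bond order.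

B: And the sequence along the path?

A: Along the path the bonds change in one stage, and along the path C7-C4 changes before C7-O3. Likewise, along the path C1-O3 changes before C7-O3, and along the path C1-C4 lags behind C7-C4.

B: What is the average over all four?

A: The four forming and breaking bonds have made 50% of their change in bond order on average at the transition state. The blind forecast that the transition state would be central holds: this is a central transition state.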